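Which bonds have to be made and broken in `CC[N+:10](=[CH2:1])[CH-:5][C:9](C)=[C:8](C)[CH3:4]>>CC[N:10]([CH3:1])/[CH:5]=[C:9](/C)[C:8](C)=[CH2:4]`? One forms, H4-C1, and one breaks, H4-C4. As drawn, from left to right, this step is a [1,6] shift of hydrogen from a methyl group, cis to the dipole on the far carbon of the vinyl group, to the methylene end of a vinyl azomethine ylide, giving an N-methyl-1-aminodiene.

What do you have at the start? Look at the reactant, `[CH2:1]=[N+:10]([CH-:5][C:9](C)=[C:8](C)[CH3:4])CC`. N10 carries the formal positive charge and bears an ethyl group; it is double-bonded to C1, a methylene end, and single-bonded to C5. C5 carries the formal negative charge and one hydrogen. From C5 you walk to C9, which has a methyl group and a double bond to C8. C8 has two methyl groups, and one of them, C4, holds H4. What happens to the drawn double bonds? C4-C8 rises to a double bond, C9-C5 rises to a double bond, C8-C9 drops to a single bond and N10-C1 drops to a single bond. What is new in the product, `[CH2:4]=[C:8](C)/[C:9](C)=[CH:5]\[N:10]([CH3:1])CC`? The formal charges are gone: N10 is neutral and bears a new methyl group, C1, beside its ethyl group, and C4 is now a methylene end.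

Barriers from the reactant at its lowest located minimum, in electronic energy, in the gas phase, on geometries optimised at B3LYP-D3(BJ)/def2-SVP. The barrier of this step: 3.4 kcal/mol at B3LYP-D3(BJ)/def2-SVP; 6.9 kcal/mol at ωB97M-V/def2-TZVP; the move, +3.5 kcal/mol. The moves of 127 steps computed alike in its class have the median +2.3 kcal/mol; eight of ten of those steps lie between +1.2 kcal/mol and +3.3 kcal/mol: this step lies over the upper end of that span. For a next step of this class computed alike, add the class's median to its barrier at B3LYP-D3(BJ)/def2-SVP and allow 1.1 kcal/mol either way for the barrier at ωB97M-V/def2-TZVP: eight of ten or more of the counted steps lay inside. With no median added, this step's two barriers, 3.4 kcal/mol and 6.9 kcal/mol, are 3.5 kcal/mol apart; the class's median added gives a sum of 5.7 kcal/mol, 1.2 kcal/mol away: outside the allowance. The 127 steps counted include this step.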